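`CC[C:7]#[N+:5][CH2-:2].C1CC1[CH:6]=[CH2:4]>>CC[C:7]1=[N:5][CH2:2][C@@H:6](C2CC2)[CH2:4]1`

`CC[C:7]#[N+:5][CH2-:2].C[Se][CH:6]=[CH2:4]>>CC[C:7]1=[N:5][CH2:2][C@H:6]([Se]C)[CH2:4]1`

Each of the two reactions drawn here, read from left to right, is a 1,3-dipolar cycloaddition of a nitrile ylide to an alkene.

Both reactions use the same nitrile ylide. Its backbone runs from C7, which carries an ethyl group, through N5, which bears the formal positive charge, to the methylene carbon C2, which bears the formal negative charge. C7 and N5 are joined by a triple bond as drawn. The partner in both reactions is an alkene with one substituent: C4 is its bare methylene end, and C6 is the alkene carbon that holds the substituent. Two bonds form, C7-C4 and C2-C6, and as drawn no bond breaks. C4-C6 drops to a single bond, and the carbon-nitrogen triple bond of the ylide ends up as a double bond. The one group changed is the substituent on C6, an atom that takes up one of the new bonds. In the cyclopropyl member that group is a ring of three carbons, bonded through one of them. In the methylseleno member it is a selenium atom bonded to that same alkene carbon and capped by a methyl group. Each product holds a five-membered ring of four carbons and one nitrogen. In it the ethyl group stays on C7, which is double-bonded to N5, and the changed group stays on C6, now a saturated ring carbon between C2 and C4.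

A barrier means, for both members, the height above the separated molecules; each structure is optimised at B3LYP-D3(BJ)/def2-SVP, and the harmonic frequencies are computed on it at the same level; no lower barrier is named where the two lie within 1.0 kcal/mol; all barriers here come from one level, B3LYP-D3(BJ)/def2-SVP, in the gas phase; a zero-point-corrected energy holds the electronic energy and the zero-point energy of the harmonic vibrations. The cyclopropyl member's barrier stands at 4.7 kcal/mol and the methylseleno member's at 2.3 kcal/mol in electronic energy; between the two lies a gap of 2.4 kcal/mol, the methylseleno member being the lower. In the zero-point-corrected energy the barrier is 5.6 kcal/mol for the cyclopropyl member and 3.2 kcal/mol for the methylseleno member: the methylseleno member has the lower barrier, by 2.4 kcal/mol. The change from electronic energy to the zero-point-corrected energy moves the cyclopropyl member's barrier by +0.9 kcal/mol and the methylseleno member's by +0.9 kcal/mol: taken as the methylseleno member's barrier less the cyclopropyl member's, the gap is -2.4 kcal/mol before the change and after, the same to the tenth. For the 84 pairs counted in this class, which 96 reactions make up, a barrier's move has a median size of 1.3 kcal/mol, a gap's move one of 0.1 kcal/mol, and eight of ten gaps move by no more than 0.3 kcal/mol; the order that is called in electronic energy, in 57 pairs, stands in the zero-point-corrected energy in 56, is turned round in none and is too close to call in 1; this pair is among those counted. When a further pair of the class is taken up, the gap in the zero-point-corrected energy is estimated as the gap in electronic energy, plus or minus 0.3 kcal/mol in eight cases of ten; against a gap's 0.1 kcal/mol, a barrier's own median move is 1.3 kcal/mol: twice as much or more; these numbers leave aside how near the harmonic treatment comes to the truth. Worked on this pair: a move of 0.0 kcal/mol, within the allowance of 0.3 kcal/mol; the methylseleno member has the lower barrier in electronic energy and in the zero-point-corrected energy alike: the order holds.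

How often such an estimate holds was counted on some computed cases of the class; for further cases it may hold less often.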